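At the reactant end of the path, before any bond has started to change, the two partners are an azomethine ylide and an alkene, and the whole step is `CC(=O)/[CH:1]=[N+:6](\C)[CH2-:9].NC(=O)[CH:3]=[CH2:8]>>CC(=O)[C@@H:1]1[N:6](C)[CH2:9][C@H:3](C(N)=O)[CH2:8]1`. As drawn, from left to right, this step is a 1,3-dipolar cycloaddition of an azomethine ylide to an alkene. The ylide, `[CH2-:9]/[N+:6](C)=[CH:1]/C(C)=O`, has three reacting atoms in a row, C1, N6 and C9. C1 carries one hydrogen and an acetyl group and is doubly bonded to N6. N6 bears a methyl group and the formal positive charge. C9, a methylene end joined to N6 by a single bond, bears the formal negative charge. The alkene, `[CH2:8]=[CH:3]C(N)=O`, has its double bond between C3 and C8. C3 carries one hydrogen and a primary amide group, and C8 is an unsubstituted methylene end. Two bonds form between the partners. C1-C8 joins the acetyl-bearing carbon of the ylide to the methylene end of the alkene. C9-C3 joins the methylene end of the ylide to the amide-bearing carbon of the alkene. In the same step C8-C3 and C1-N6 each drop to a single bond. N6 stays bonded to C1 and C9 and keeps its methyl group. The drawn product, `CC(=O)[C@H:1]1[CH2:8][C@@H:3](C(N)=O)[CH2:9][N:6]1C`, holds a five-membered ring of one nitrogen and four carbons. Going round this ring, the atoms stand in the sequence C1, N6, C9, C3, C8. C1 still carries the acetyl group and C3 the primary amide group, with C8 as the one ring atom linking these two carbons. C9 and C8 are both methylene links of the ring now. C1 and C3 are stereocentres in the drawn product, each with one hydrogen. The formal charges of the ylide are absent from the product, which is drawn neutral. The transition state of this step has the endo shape. A bond's progress is the share made of its change in Wiberg bond order from end to end of the path; the energies, electronic, in the gas phase, at B3LYP-D3(BJ)/def2-SVP, count from the complex of the two partners. The step has a barrier of 3.4 kcal/mol and a reaction energy of -38.2 kcal/mol. At the saddle point C1-C8 measures 2.27 Å (bond order 0.34) and C9-C3 measures 2.41 Å (bond order 0.25). At the saddle point the two forming bonds have come 27% of their way on the mean; its class, 258 steps computed alike, has a median of 27%, with eight of ten from 20% to 30%: this step lies inside that span. Up to a reaction energy of -43.0 kcal/mol, their median, these steps make up the more downhill half, with saddle points at a median of 26%; the other half at 27%: within a point of each other: in this class the two halves do not part; this step is of the less downhill half. From class to class: of the 87 classes computed alike, the third whose median reaction energies are the most downhill (-107.9 kcal/mol to -31.5 kcal/mol) has its classes' saddle points at a median of 27%, the middle third 39%, the third at the uphill end (-9.5 kcal/mol to +39.7 kcal/mol) 51%; this step's class, at -43.0 kcal/mol, is of the first third; for related steps textbooks know this direction, the more downhill the earlier the saddle point, as the Hammond postulate. Eight of ten or more of the steps of this step's class keep within 7 points of its median; allow for as much on a next step of the class. This step's reaction energy is better taken from ωB97M-V/def2-TZVP, which on the same geometries gives -47.8 kcal/mol. At ωB97M-V/def2-TZVP the median reaction energy for this step's class would be about -52 kcal/mol in place of -43.0 kcal/mol.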